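Start with the groups at the reacting atoms in this reaction: `COC(=O)[C:10]1=[CH:11][C@H:4]2[C:3](=O)[O:2][C@@H:7]1[CH:6]=[C:1]2C(C)=O>>COC(=O)[c:10]1[cH:11][cH:4][c:1](C(C)=O)[cH:6][cH:7]1.O=[C:3]=[O:2]`. The step drawn here, read from left to right, is a retro-Diels-Alder loss of carbon dioxide from the bicyclic adduct of a 2-pyrone and an alkyne. What do you see on the reactant's two bridgehead carbons, C4 and C7? Each carries one hydrogen, and three two-atom bridges join them: C11 and C10, C1 and C6, C3 and O2. C10 bears the methyl ester group and lies next to C7, the carbon that holds the ring oxygen O2. C1 bears the acetyl group and lies next to C4, the carbon that holds the lactone carbonyl carbon C3. Both of those substituted carbons stand in drawn double bonds, C11-C10 and C1-C6, and C11 and C6 each carry one hydrogen. Which bonds break? C4-C3 breaks and C7-O2 breaks, in the same step. What leaves? The bridge of C3 and O2 leaves as carbon dioxide, and O2-C3 rises to a double bond. What do you have in the other product? A benzene ring of C1, C4, C6, C7, C10 and C11, with the ester group and the acetyl group para to each other. C4-C11, C4-C1, C10-C7 and C7-C6 are drawn single in the reactant and gain double-bond character; C11-C10 and C1-C6 are drawn double in the reactant and as ring bonds of the benzene in the product. One level serves throughout, B3LYP-D3(BJ)/def2-SVP, and the energies are electronic; the structures are the gas-phase ones throughout, and a solvent model is laid on them in single-point calculations; the zero of every barrier is the reactant at its lowest located minimum. This step's barrier is 15.9 kcal/mol in the gas phase and 16.0 kcal/mol in a conductor-like polarizable continuum model of acetonitrile, and the shift is +0.1 kcal/mol. In the class as counted, 367 steps, the median of the shifts is -1.0 kcal/mol, and -1.8 kcal/mol to -0.2 kcal/mol is the span of eight in ten; this step, itself counted, lies above that span. When a further step of the class is taken up, take 1.0 kcal/mol off its barrier in the gas phase to estimate the one in the conductor-like model of acetonitrile; that estimate has a margin of 0.8 kcal/mol, the farthest that the span runs from its median; no error of a continuum model is in that margin, only the spread of the shift; the margin of this class is larger than half of its median shift (0.8 kcal/mol against 1.0 kcal/mol): in eight of ten counted steps the barrier shifts the same way, by -1.8 kcal/mol at one end and -0.2 kcal/mol at the other. This step's barrier by the rule is 15.9 kcal/mol less 1.0 kcal/mol, which is 14.9 kcal/mol; in the conductor-like model of acetonitrile the calculation finds 16.0 kcal/mol, so that 1.1 kcal/mol lies between the two, outside the margin; the barrier in the gas phase, left as it is, lies 0.1 kcal/mol from the value computed in the conductor-like model of acetonitrile: nearer than the rule's estimate.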